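The bonds we have to make and break stand in this drawing, `Fc1c(F)c(F)c([C:1]2=[CH:7][C@H:8]([SiH3:9])[CH:6]=[CH:2]2)c(F)c1F>>Fc1c(F)c(F)c([C:1]2=[CH:2][C@@H:6]([SiH3:9])[CH:8]=[CH:7]2)c(F)c1F`: Si9-C6 forms and Si9-C8 breaks. As drawn, from left to right, this step is a [1,5]-sigmatropic shift of a silyl group around a cyclopentadiene ring.

Let us read the ring on the board. It has five carbons, C1, C7, C8, C6 and C2, and the pentafluorophenyl group stands on C1. The silyl group stands on C8 in the reactant and on C6 in the product, and C8 and C6 are neighbours in the ring. The drawing asks for more than the silicon's two bonds. C1-C7 drops to a single bond and C6-C2 drops to a single bond, while C8-C7 rises to a double bond and C2-C1 rises to a double bond.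

So we have two open questions on the board. How high is the saddle point between these two structures? And how far does that number differ from one level of theory to another?

The saddle point and the minima on both sides are optimised at B3LYP-D3(BJ)/def2-SVP, and every other level we take up is a single point on those geometries. Energies are given in electronic energy at B3LYP-D3(BJ)/def2-SVP in the gas phase, unless something else is named, and a barrier is counted from the reactant at its lowest located minimum. For this step the calculation gives a 14.0 kcal/mol barrier in electronic energy above the reactant at its lowest located minimum at B3LYP-D3(BJ)/def2-SVP in the gas phase. The two sides of the drawing come out with a reaction energy of 0.0 kcal/mol in electronic energy between the separate, relaxed molecules of the two sides at B3LYP-D3(BJ)/def2-SVP in the gas phase.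

We begin the single points with B3LYP-D3(BJ)/6-31G(d). Here the saddle point carries a 14.1 kcal/mol barrier in electronic energy above the reactant at its lowest located minimum at B3LYP-D3(BJ)/6-31G(d)//B3LYP-D3(BJ)/def2-SVP in the gas phase, and the two sides have a reaction energy of 0.0 kcal/mol in electronic energy between the separate, relaxed molecules of the two sides at B3LYP-D3(BJ)/6-31G(d)//B3LYP-D3(BJ)/def2-SVP in the gas phase. In electronic energy in the gas phase, the change from B3LYP-D3(BJ)/def2-SVP to B3LYP-D3(BJ)/6-31G(d)//B3LYP-D3(BJ)/def2-SVP moves the barrier, counted from the reactant at its lowest located minimum, by 0.1 kcal/mol, which counts as about the same.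

Now we write up another functional on the same basis set, ωB97X-D/def2-SVP. The saddle point carries a 14.0 kcal/mol barrier in electronic energy above the reactant at its lowest located minimum at ωB97X-D/def2-SVP//B3LYP-D3(BJ)/def2-SVP in the gas phase, and the two sides have a reaction energy of 0.0 kcal/mol in electronic energy between the separate, relaxed molecules of the two sides at ωB97X-D/def2-SVP//B3LYP-D3(BJ)/def2-SVP in the gas phase. In electronic energy in the gas phase, the change from B3LYP-D3(BJ)/def2-SVP to ωB97X-D/def2-SVP//B3LYP-D3(BJ)/def2-SVP moves the barrier, counted from the reactant at its lowest located minimum, by 0.1 kcal/mol, which counts as about the same.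

Then comes that functional with a second basis set, ωB97X-D/6-311+G(d,p). We get a 14.3 kcal/mol barrier in electronic energy above the reactant at its lowest located minimum at ωB97X-D/6-311+G(d,p)//B3LYP-D3(BJ)/def2-SVP in the gas phase, and the two sides have a reaction energy of 0.0 kcal/mol in electronic energy between the separate, relaxed molecules of the two sides at ωB97X-D/6-311+G(d,p)//B3LYP-D3(BJ)/def2-SVP in the gas phase. In electronic energy in the gas phase, the change from B3LYP-D3(BJ)/def2-SVP to ωB97X-D/6-311+G(d,p)//B3LYP-D3(BJ)/def2-SVP moves the barrier, counted from the reactant at its lowest located minimum, by 0.2 kcal/mol, which counts as about the same.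

A further functional with a further basis set remains, PBE0-D3(BJ)/def2-TZVP. On the same structures we have an 11.1 kcal/mol barrier in electronic energy above the reactant at its lowest located minimum at PBE0-D3(BJ)/def2-TZVP//B3LYP-D3(BJ)/def2-SVP in the gas phase, and the two sides have a reaction energy of 0.0 kcal/mol in electronic energy between the separate, relaxed molecules of the two sides at PBE0-D3(BJ)/def2-TZVP//B3LYP-D3(BJ)/def2-SVP in the gas phase. In electronic energy in the gas phase, the change from B3LYP-D3(BJ)/def2-SVP to PBE0-D3(BJ)/def2-TZVP//B3LYP-D3(BJ)/def2-SVP lowers the barrier, counted from the reactant at its lowest located minimum, by 2.9 kcal/mol.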